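In `CCC/[C:2]([CH:9]=[CH2:6])=[CH:3]/[C:5](C)=[C:4]=O>>CCC[C:2]1=[CH:9][CH2:6][C:4](=O)[C:5](C)=[CH:3]1` one bond has to be made, C4-C6, and no bond is drawn as breaking; every other change is one of bond order. C4-C5 drops to a single bond, as do C3-C2 and C9-C6. C5-C3 rises to a double bond, and so does C2-C9. The new bond joins C4, the ketene carbon that bears the oxygen, to C6, the methylene end of the vinyl group on C2. The chain between them runs from C4 through C5, which bears the methyl group, to C3, then to C2, which bears the propyl group, and on through C9 to C6. C4 and C6 lie at the two ends of this chain, so closing C4-C6 makes a ring. The product `CCC[C:2]1=[CH:9][CH2:6][C:4](=O)[C:5](C)=[CH:3]1` holds a six-membered ring with a ketone group in it. In that ring the double bonds stand at C5-C3 and C2-C9, C4 carries the oxygen, and C6 is a methylene group bonded to C4 and C9. The methyl group stays on C5 and the propyl group on C2 in both drawings.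

As drawn, from left to right, this step is a six-electron ring closure of a dienylketene to a cyclohexa-2,4-dienone.

For the energies that follow, unless something else is named, an energy here is an electronic energy at B3LYP-D3(BJ)/def2-SVP in the gas phase, and a barrier is counted from the minimum at the reactant end of the path. Bond orders are Wiberg bond orders in the IAO basis and charges are IAO charges. The atoms to watch along the path are C4 and C6. 5% of the way along the stretch of the path in which the bonds change the electronic energy at B3LYP-D3(BJ)/def2-SVP in the gas phase lies 3.2 kcal/mol above the minimum at the reactant end of the path; C4-C6 measures 2.58 Å (bond order 0.07).

Where does the transition state lie? The transition state lies at 38% of the stretch of the path in which the bonds change. C4 and C6 are again the atoms to look at there: 38% of the way along the stretch of the path in which the bonds change the electronic energy at B3LYP-D3(BJ)/def2-SVP in the gas phase lies 6.4 kcal/mol above the minimum at the reactant end of the path; C4-C6 measures 2.24 Å (bond order 0.26). The path goes on beyond the point at 38% of that stretch: the energy there is still 41.2 kcal/mol above the minimum at the product end of the path. The step as drawn carries a -34.8 kcal/mol reaction energy at B3LYP-D3(BJ)/def2-SVP in the gas phase, in electronic energy, between the minima at the two ends of the path.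

How high is the barrier of this step? The closure has a barrier of 6.4 kcal/mol at B3LYP-D3(BJ)/def2-SVP in the gas phase, in electronic energy, above the minimum at the reactant end of the path. Beside it stands a barrier of 10.1 kcal/mol at ωB97M-V/def2-TZVP//B3LYP-D3(BJ)/def2-SVP in the gas phase, in electronic energy, above the minimum at the reactant end of the path. The path has a single stage.

How far has the forming bond C4-C6 come at the transition state? At the transition state the forming bond stands at 26% of its change in bond order; under 40% counts as early and over 60% as late, so it is early; the per cent of the stretch measures something else, the place on the way. By which point of the stretch has C4-C6 made half of its change? C4-C6 has made half of its change by 55% of the stretch of the path in which the bonds change.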